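`CN1[CH2:4][C:5](c2cccc([N+](=O)[O-])c2)=[C:6](C)[CH2:9]1`

Notes to self on this ring step, reading the drawing first.

C4 and C9 are the two ring methylene carbons, and both are bonded to the ring nitrogen, which carries a methyl group. C5 is bonded to C4 and bears a phenyl ring with a nitro group in the meta position. C6 is bonded to C9 and bears a methyl group. C5 and C6 share the ring double bond. H4 is one of the two hydrogens on C4, and H9 is one of the two on C9.

The step as drawn: `CN1[CH2:4][C:5](c2cccc([N+](=O)[O-])c2)=[C:6](C)[CH2:9]1>>Cn1[cH:4][c:5](-c2cccc([N+](=O)[O-])c2)[c:6](C)[cH:9]1.[H][H]`.

The step drawn here, read from left to right, is a loss of dihydrogen from a five-membered ring (a 1,4-elimination across the ring).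

Reading the two sides against each other, H4-C4 and C9-H9 break and H4-H9 forms. C4 and C9 each keep one hydrogen. The ring keeps its five members, and the nitrogen, the nitrophenyl group and both methyl groups stay in place. C4-C5 and C6-C9 gain double-bond character, and C5-C6 drops to a single bond.

Conventions for what comes next: unless something else is named, an energy here is an electronic energy at B3LYP-D3(BJ)/def2-SVP in the gas phase, and a barrier is counted from the minimum at the reactant end of the path. For anything on how far a bond has come, the bond orders are of Wiberg's kind, in the IAO basis.

Where does the transition state lie? The transition state lies at 36% of the stretch of the path in which the bonds change. Judged by how far the bond changes have come, the transition state is central.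

The atoms to look at there are H4 and H9 and the two carbons that hold them, C4 and C9. At 36% of the stretch of the path in which the bonds change the electronic energy at B3LYP-D3(BJ)/def2-SVP in the gas phase is 45.5 kcal/mol above the minimum at the reactant end of the path, with H4-H9 at 1.11 Å (bond order 0.40), H4-C4 at 1.49 Å (0.48), C9-H9 at 1.51 Å (0.47).

How high is the barrier? The climb comes out as a barrier of 45.5 kcal/mol in electronic energy above the minimum at the reactant end of the path at B3LYP-D3(BJ)/def2-SVP in the gas phase. Beside it stands a barrier of 48.0 kcal/mol in electronic energy above the minimum at the reactant end of the path at ωB97M-V/def2-TZVP//B3LYP-D3(BJ)/def2-SVP in the gas phase.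

Do H4-C4 and C9-H9 change together or one after the other? Along the path C9-H9 and H4-C4 change together. And C9-H9 beside H4-H9, the one bond that forms? Along the path C9-H9 and H4-H9 change together. Along the path the bonds change in one stage.

How do the two breaking bonds stand against each other at the transition state? At the transition state, C9-H9 and H4-C4 are about equally far along.

At what point does each bond get to the midpoint of its change? C9-H9 reaches half of its change at 36% of the stretch of the path in which the bonds change, H4-C4 reaches half of its change at 37% of that stretch, and H4-H9 reaches half of its change at 41% of that stretch.

The atoms to watch next are again H4 and H9, with C4 and C9. At 98% of the stretch of the path in which the bonds change the electronic energy at B3LYP-D3(BJ)/def2-SVP in the gas phase is 15.2 kcal/mol above the minimum at the reactant end of the path, with H4-H9 at 0.77 Å (bond order 0.93), H4-C4 at 2.14 Å (0.04), C9-H9 at 2.15 Å (0.04).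

The point at 98% of that stretch is not the path's end: its energy stands 11.3 kcal/mol above the minimum at the product end of the path. For the step as a whole the calculation gives a 3.9 kcal/mol reaction energy in electronic energy between the minima at the two ends of the path at B3LYP-D3(BJ)/def2-SVP in the gas phase.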